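In the reaction `CS[C:3](=[S:4])[O:8][C@H:1](C(C)(C)C)[CH2:2][N+](=O)[O-]>>CS[C:3]([SH:4])=[O:8].CC(C)(C)/[CH:1]=[CH:2]/[N+](=O)[O-]`, H2-S4 forms, H2-C2 breaks and C1-O8 breaks. The step drawn here, read from left to right, is a Chugaev elimination. The reactant `CS[C:3](=[S:4])[O:8][C@@H:1]([CH2:2][N+](=O)[O-])C(C)(C)C` has a central carbon, C3, that bears a methylthio group, a double bond to the sulfur S4 and a single bond to the oxygen O8. O8 links C3 to C1, a stereogenic carbon that also bears a tert-butyl group and one hydrogen. Next to C1 stands the methylene carbon C2, which bears the nitro group and two hydrogens, one of them H2. At the saddle point, S4, C3, O8, C1, C2 and H2 form a ring of six reacting atoms. Two products result: the alkene `CC(C)(C)/[CH:1]=[CH:2]/[N+](=O)[O-]` and the molecule `CS[C:3](=[O:8])[SH:4]`. C1-C2 rises to a double bond. O8-C3 rises to a double bond, C3-S4 drops to a single bond, and S4 now bears the former H2. Geometries from B3LYP-D3(BJ)/def2-SVP; on them electronic energies in the gas phase, barriers from the reactant at its lowest located minimum. This step's barrier is 32.2 kcal/mol at B3LYP/def2-SVP and 33.0 kcal/mol at B3LYP-D3(BJ)/def2-SVP: it moves by +0.8 kcal/mol. For that change the class's median is -0.4 kcal/mol over 105 steps computed alike; eight of ten lie between -1.7 kcal/mol and +0.7 kcal/mol; this step lies over the upper end of that span. A small median move, -0.4 kcal/mol: the allowance is what to mind; the barrier at B3LYP-D3(BJ)/def2-SVP of a next step computed alike is estimated by its barrier at B3LYP/def2-SVP with the class's median added, give or take 1.3 kcal/mol: the sum lay that near in eight of ten or more of the steps counted. If nothing is added, this step's barrier at B3LYP/def2-SVP is 0.8 kcal/mol off the one at B3LYP-D3(BJ)/def2-SVP; with the median added the sum reads 31.8 kcal/mol and misses by 1.2 kcal/mol: within the allowance; for this one step adding the median widens the miss; the allowance is the greater distance from the median to an end of the span, so a step past the end nearer the median may still lie within it. This step belongs to the 105 steps counted.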